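In the step below, is the transition state built around the new bond to boron or around the new bond to carbon? The step as drawn is `Fc1ccccc1[C:1]#[C:8][CH2:5][B:4]1OCCO1.[CH2:2]=[O:7]>>Fc1ccccc1[C:1](=[C:8]=[CH2:5])[CH2:2][O:7][B:4]1OCCO1`. As drawn, from left to right, this step is a propargylboration of an aldehyde, in which the far end of the triple bond takes the carbonyl carbon over a ring of six. Partner A is `Fc1ccccc1[C:1]#[C:8][CH2:5][B:4]1OCCO1`, which bears C1, B4, C5 and C8, and partner B is `[CH2:2]=[O:7]`, which bears C2 and O7.

Reading the structures, C1 carries a phenyl ring with a fluorine on the ring position next to the point of attachment, and it is joined by the triple bond to C8. C8 is joined to the methylene carbon C5, which holds the boron atom B4. The boron atom carries two ring oxygens. Two bonds form, C1-C2 and B4-O7, and C5-B4 breaks. In the product, C1-C8 drops to a double bond, C8-C5 rises to a double bond and O7-C2 drops to a single bond. The ring of six holds C1, C8, C5, B4, O7 and C2.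

What does the saddle point look like? The optimised structure has 2.20 Å for C1-C2 and 1.53 Å for B4-O7 and 1.75 Å for C5-B4 at the transition state. The path starts with C5-B4 at 1.58 Å at the reactant end of the path. It ends with C1-C2 at 1.53 Å at the product end of the path and B4-O7 at 1.35 Å.

How far has each bond come? The charges are IAO charges and the bond orders are of Wiberg's kind, in the IAO basis, at B3LYP-D3(BJ)/def2-SVP. B4-O7 has made 62% of its change in bond order at the transition state, and C1-C2 has made 31% of its change in bond order. For the bond that breaks, C5-B4 has made 31% of its change in bond order. Between the two new bonds, at the transition state, B4-O7 is further along than C1-C2. On average the three forming and breaking bonds stand at 41% of their change in bond order at the transition state, and this is a central transition state.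

What moves as the path crosses the saddle point? The calculation has a single imaginary frequency of 233i cm-1, and of the stretching of the three forming and breaking bonds in the imaginary mode, C1-C2 makes up 79%.

Which partner gives electrons? Partner B has given up 0.10 e of charge at the transition state, and partner A has taken up 0.10 e of charge at the transition state.

What does it cost to bend each partner into shape? The level is ωB97M-V/def2-TZVP//B3LYP-D3(BJ)/def2-SVP in the gas phase, the energies are given in electronic energy and a barrier is counted from the separated molecules, unless something else is named. In the calculation, the electronic distortion energy of partner A at B3LYP-D3(BJ)/def2-SVP in the gas phase, 41.6 kcal/mol, is larger than that of partner B, 8.4 kcal/mol. Set beside these, the computed result is an electronic interaction energy of -52.1 kcal/mol between the two distorted partners at the transition state at B3LYP-D3(BJ)/def2-SVP in the gas phase.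

How high is the step, then? The climb comes out as a 2.7 kcal/mol barrier above the separated molecules, in electronic energy at ωB97M-V/def2-TZVP//B3LYP-D3(BJ)/def2-SVP in the gas phase. The path ends at a -44.5 kcal/mol reaction energy between the separate, relaxed molecules of the two sides, in electronic energy at ωB97M-V/def2-TZVP//B3LYP-D3(BJ)/def2-SVP in the gas phase.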